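`Cl[C:9]1=[CH:6][C:3](=[O:2])[C:7](=[O:5])[O:8]1>>Cl[C:9]([CH:6]=[C:3]=[O:2])=[O:8].[C-:7]#[O+:5]`

`c1ccc([C:9]2=[CH:6][C:3](=[O:2])[C:7](=[O:5])[O:8]2)cc1>>c1ccc([C:9]([CH:6]=[C:3]=[O:2])=[O:8])cc1.[C-:7]#[O+:5]`

One class holds both reactions shown: taken from left to right as drawn, either one is a loss of carbon monoxide from a furan-2,3-dione to an alpha-oxoketene.

In the chloro member and the phenyl member alike, the left-hand side is one molecule, a five-membered ring with one ring oxygen and two neighbouring carbonyl groups, and the right-hand side is two molecules, an alpha-oxoketene and carbon monoxide. The ring runs through C9, C6, C3, C7 and O8, with O2 on C3, O5 on C7 and a double bond between C9 and C6. On the right-hand side, O8-C7 and C7-C3 are gone, and C7 stands with O5 alone as carbon monoxide. C7-O5, a double bond on the left-hand side, is a triple bond there. O8-C9 rises to a double bond, which makes C9 a carbonyl carbon. C3-C6 rises to a double bond, which gives the ketene unit of C6, C3 and O2. C6-C9 drops to a single bond. The one group that is changed stands on C9: chlorine in the chloro member, a phenyl ring in the phenyl member. On the left-hand side it sits on ring atom C9, next to O8, one end of the broken O8-C7 bond. On the right-hand side it sits on the same atom, the carbonyl carbon of the alpha-oxoketene, with C9 itself an atom whose bonds change.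

One definition serves both members: right-hand side less left-hand side, taken between the separate, relaxed molecules of the two sides; the level B3LYP-D3(BJ)/def2-SVP and electronic energy are common to the four reaction energies; the structures of reactants and products were optimised once, in the gas phase, and both media use them; lower means more negative or less positive, and a lower member is named only where the two differ by more than 1.0 kcal/mol.

The chloro member's reaction energy in the gas phase amounts to 7.3 kcal/mol, the phenyl member's to 22.5 kcal/mol: a difference of 15.2 kcal/mol, and the chloro member lies lower.

In a conductor-like polarizable continuum model of acetonitrile the reaction energy of the chloro member is 8.2 kcal/mol and that of the phenyl member 24.1 kcal/mol; the chloro member's reaction energy is the lower of the two, by 15.9 kcal/mol.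

The difference, the phenyl member's reaction energy less the chloro member's, is itself a reaction energy: that of a formal exchange, the phenyl member's reaction run forwards and the chloro member's run backwards.

The chloro member's reaction energy shifts by +0.9 kcal/mol between the gas phase and the conductor-like model of acetonitrile; the phenyl member's shifts by +1.6 kcal/mol; the difference between the two changes by 0.7 kcal/mol, from +15.2 kcal/mol to +15.9 kcal/mol.

Within the class (341 counted pairs from 235 reactions), 0.4 kcal/mol is the median size of a difference's change, 1.7 kcal/mol that of a reaction energy's shift; in eight pairs out of ten the change is 1.0 kcal/mol or less; of 196 pairs with a lower member in the gas phase, that member is still the lower in the conductor-like model of acetonitrile in 185, the other one in 1, and the call is too close in 10; this pair is part of that count.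

In the case of one more pair from this class, take the difference in the conductor-like model of acetonitrile to be its value in the gas phase: within 1.0 kcal/mol of that value eight times out of ten; in 185 of the 196 ranked pairs the lower member stays the same; the 0.4 kcal/mol of a difference compares with 1.7 kcal/mol for a reaction energy on its own: at least double; the accuracy of the continuum model is not what these counts test.

This pair: a change of 0.7 kcal/mol in the difference, within the 1.0 kcal/mol that covers eight pairs in ten; in the gas phase as in the conductor-like model of acetonitrile, the lower reaction energy belongs to the chloro member.

How often such an estimate holds was counted on some computed cases of the class; for further cases it may hold less often.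

B3LYP-D3(BJ)/def2-SVP puts the gas-phase reaction energies too high: on the same geometries ωB97M-V/def2-TZVP gives +1.8 kcal/mol for the chloro member and +14.5 kcal/mol for the phenyl member.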